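`FC(F)(F)[C:8]#[C:9]C(F)(F)F.C[B:4](Cl)[Cl:2]`

The bonds to be made are C8-B4 and C9-Cl2, and the bond to be broken is B4-Cl2, in the reaction `FC(F)(F)[C:8]#[C:9]C(F)(F)F.C[B:4](Cl)[Cl:2]>>C[B:4](Cl)/[C:8](C(F)(F)F)=[C:9](/C(F)(F)F)[Cl:2]`. As drawn, from left to right, this step is a haloboration of an alkyne, boron and the halogen adding to one side over four centres. The structures on the left are two separate molecules. In `FC(F)(F)[C:8]#[C:9]C(F)(F)F` the carbons C8 and C9 are joined by a triple bond, and each of them carries a trifluoromethyl group. The two ends of this alkyne are alike as drawn; the labels alone tell them apart. In `C[B:4](Cl)[Cl:2]` the boron atom B4 carries a methyl group and two chlorine atoms, and Cl2 is the chlorine that changes its partner. On the right stands the single molecule `C[B:4](Cl)/[C:8](=[C:9](\[Cl:2])C(F)(F)F)C(F)(F)F`. There B4 is bonded to C8 and still holds its methyl group and its other chlorine, Cl2 is bonded to C9, and C8-C9 is drawn as a double bond. Both trifluoromethyl groups stay where they were, one on C8 and one on C9. Three things are open: the height of the barrier, the place of the transition state on the path, and the order in which the three bonds change.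

Here the level is B3LYP-D3(BJ)/def2-SVP in the gas phase, energies are told in electronic energy and a barrier is measured from the complex of the two partners, save where something else is named. Charges are IAO charges and bond orders are Wiberg bond orders in the IAO basis. The bonds to watch are C8-B4, C9-Cl2 and B4-Cl2: the point at 1% of the stretch of the path in which the bonds change has an electronic energy at B3LYP-D3(BJ)/def2-SVP in the gas phase of 14.2 kcal/mol above the complex of the two partners, with 2.51 Å for C8-B4 (bond order 0.07), 2.85 Å for C9-Cl2 (0.01), 1.79 Å for B4-Cl2 (1.13). Where does the transition state lie? The transition state lies at 33% of the stretch of the path in which the bonds change. How high is it? The calculation gives a barrier of 25.8 kcal/mol at B3LYP-D3(BJ)/def2-SVP in the gas phase, in electronic energy, above the complex of the two partners. Beside that figure stands a barrier of 27.5 kcal/mol at ωB97M-V/def2-TZVP//B3LYP-D3(BJ)/def2-SVP in the gas phase, in electronic energy, above the complex of the two partners. How far have the three bonds changed at that saddle point? The three forming and breaking bonds have made 34% of their change in bond order at the transition state, on average: by that measure (under 40% early, over 60% late) it is early; where it lies on the way, in per cent of the stretch, is another measure. And C8-B4 in particular? At the transition state, C8-B4 is further along than C9-Cl2, and C8-B4 is further along than B4-Cl2 at the transition state. Do the three bonds change together or one after the other? Along the path C9-Cl2 and B4-Cl2 change together. Bond by bond, C8-B4 has made half of its change by 32% of the stretch of the path in which the bonds change, C9-Cl2 has made half of its change by 49% of that stretch, and B4-Cl2 has made half of its change by 50% of that stretch. The path has a single stage. Attention then goes back to C8-B4, C9-Cl2 and B4-Cl2: the point at 98% of the stretch of the path in which the bonds change has an electronic energy at B3LYP-D3(BJ)/def2-SVP in the gas phase of 4.8 kcal/mol below the complex of the two partners, with 1.59 Å for C8-B4 (bond order 0.89), 1.78 Å for C9-Cl2 (0.98), 2.57 Å for B4-Cl2 (0.15). From the point at 98% of that stretch the energy has 10.6 kcal/mol yet to fall to the minimum at the product end of the path. The step has a reaction energy of -15.4 kcal/mol at B3LYP-D3(BJ)/def2-SVP in the gas phase, in electronic energy, between the minima at the two ends of the path.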